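The bonds to be made in `C[C:8](C)=[C:2]=O.C[C:1]#[C:4]c1ccco1>>C[C:8]1(C)[C:2](=O)[C:4](c2ccco2)=[C:1]1C` are C8-C1 and C2-C4, and none has to be broken outright. The step drawn here, read from left to right, is a [2+2] cycloaddition of a ketene with an alkyne to a cyclobutenone. The ketene is a chain of three atoms, C8, C2 and oxygen, joined by two double bonds. C2 is bonded to two atoms, C8 and the oxygen. C8 carries two methyl groups and no hydrogen. The alkyne is internal, with C1 and C4 joined by a triple bond. C1 carries a methyl group. C4 carries a furan ring, attached through the ring carbon next to the furan oxygen. Neither alkyne carbon bears a hydrogen. The labels fix the pairing: the carbonyl carbon C2 is joined to the furan-bearing C4, and C8, with its two methyl groups, to the methyl-bearing C1. C8-C1 and C2-C4 close a ring of four carbon atoms; in the same step C8-C2 drops to a single bond and C4-C1 drops to a double bond. The carbon-oxygen double bond on C2 is drawn on both sides, and the furan ring and the three methyl groups are drawn unchanged. In the new ring C2 is a ketone carbon, C8 a saturated carbon with four carbon neighbours, and C4-C1 the ring's carbon-carbon double bond, which places the furan ring next to the ketone carbon. Counted from the separated molecules: electronic energies, gas phase, geometries from B3LYP-D3(BJ)/def2-SVP throughout. This step's barrier reads 26.3 kcal/mol at M06-2X/def2-TZVP and 25.2 kcal/mol at ωB97M-V/def2-TZVP, a move by -1.1 kcal/mol. The 33 steps of its class computed alike show -0.8 kcal/mol in the median for that change, eight of ten between -1.4 kcal/mol and +0.3 kcal/mol: this step lies inside that span. In eight of ten or more of these steps the class's median, added to the barrier at M06-2X/def2-TZVP, gave the barrier at ωB97M-V/def2-TZVP to within 1.1 kcal/mol: on a next step of the class computed alike allow for that much. For this step the sum is 25.5 kcal/mol and the barrier at ωB97M-V/def2-TZVP 25.2 kcal/mol: 0.3 kcal/mol apart, within the allowance; taken as it is, the barrier at M06-2X/def2-TZVP misses that at ωB97M-V/def2-TZVP by 1.1 kcal/mol; this step is one of the 33 steps counted.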